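Which bonds change in this step, and what sits at each reacting atom? Let us read the groups off the drawing: `c1cc(S[C:8]([O:4][CH2:3][CH:1]=[CH2:2])=[S:6])co1>>c1cc(S[C:8](=[O:4])[S:6][CH2:2][CH:1]=[CH2:3])co1`. In the reactant, C8 has three neighbours: S6, joined to it by a double bond; O4; and a further sulfur atom that ties it to a furan ring, at a ring carbon not bonded to the ring oxygen. As drawn, from left to right, this step is a [3,3] rearrangement of an O-allylic thiono compound to the S-allylic thiolo compound, drawn as one step. O4 carries an allyl group with no substituents: C3 is a methylene carbon bonded to O4, C1 bears one hydrogen, and C2 is the methylene end of the C1-C2 double bond. S6-C2 is the new bond, and O4-C3 breaks. C8-O4 rises to a double bond, and S6-C8 drops to a single bond. C3-C1 rises to a double bond, and C1-C2 drops to a single bond. In the product, C8 is the carbonyl carbon, flanked by two sulfur atoms: S6 and the one on the furan ring. S6 bears the allyl group through C2, and C3 is now its methylene end. Barriers are told in electronic energy, at B3LYP-D3(BJ)/def2-SVP; as its zero a barrier has the reactant at its lowest located minimum; nothing was optimised in a solvent model: the gas-phase geometries are kept, and the energy in such a model is computed on them as they are. In the gas phase this step's barrier is 24.9 kcal/mol; in a conductor-like polarizable continuum model of acetonitrile it is 23.2 kcal/mol, and the shift is -1.7 kcal/mol. With 367 steps of this class counted, the median shift of the barrier is -1.6 kcal/mol; eight of ten lie between -2.5 kcal/mol and -0.5 kcal/mol; this step is one of the counted; it lies within that span. As for a further step of this class, take 1.6 kcal/mol off the value in the gas phase, and the result estimates that step's barrier in the conductor-like model of acetonitrile; that estimate has a margin of 1.1 kcal/mol, the farthest that the span runs from its median; the margin is as wide as the shift scatters in the class and says nothing of a model's accuracy; the margin of this class is larger than half of its median shift (1.1 kcal/mol against 1.6 kcal/mol): in eight of ten counted steps the barrier shifts the same way, by -2.5 kcal/mol at one end and -0.5 kcal/mol at the other. This step's barrier by the rule is 24.9 kcal/mol less 1.6 kcal/mol, which is 23.3 kcal/mol; computed in the conductor-like model of acetonitrile, the barrier is 23.2 kcal/mol, so that 0.1 kcal/mol lies between the two, inside the margin; without the 1.6 kcal/mol of the rule the gap is 1.7 kcal/mol.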